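`C[S@@:7](=[O:5])[C:9]1([CH2:1]C#N)CCCCCC1`

A methylsulfinyl group and a cyanomethyl group both sit on the ring carbon C9 in the reaction as drawn: `C[S@@:7](=[O:5])[C:9]1([CH2:1]C#N)CCCCCC1>>C[S:7][OH:5].N#C[CH:1]=[C:9]1CCCCCC1`. As drawn, from left to right, this step is a sulfoxide syn elimination.

What does each molecule consist of? The reactant is a sulfoxide whose sulfur, S7, carries a methyl group and the oxygen O5 and is a stereocentre as drawn. Its carbocycle has seven members. Bonded to C9 is C1, a methylene carbon holding H1, another hydrogen and the cyano group. C9 carries no hydrogen. The products are two molecules: a sulfenic acid, with the methyl group on S7 and the former H1 on O5, and an unsaturated nitrile.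

Which bonds change? H1 passes from C1 to O5: H1-C1 breaks and H1-O5 forms. C9-S7 breaks too, and this parts the sulfur fragment from the ring. S7-O5 drops to a single bond, and C1-C9 rises to a double bond, which lies outside the ring and has the cyano group on C1. S7 is no stereocentre in the sulfenic acid.

One level serves throughout, B3LYP-D3(BJ)/def2-SVP, and the energies are electronic; each barrier stands above the reactant at its lowest located minimum; the structures are the gas-phase ones throughout, and a solvent model is laid on them in single-point calculations. This step's barrier is 18.0 kcal/mol in a conductor-like polarizable continuum model of acetonitrile and 17.4 kcal/mol in the SMD (solvation model based on density) continuum model of acetonitrile: a change of -0.6 kcal/mol.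

Taking the 96 counted steps of the class together, the median of the shifts is -0.8 kcal/mol, and -1.0 kcal/mol to -0.4 kcal/mol is the span of eight in ten; this step, itself counted, lies within that span.

When a further step of the class is taken up, the estimate of the barrier in the SMD model of acetonitrile is the value in the conductor-like model of acetonitrile less 0.8 kcal/mol, the margin being 0.4 kcal/mol (so far does the span reach from its median); the margin takes up the spread of the shift: how near a continuum model comes to a real solvent is another matter.

Worked through for this step, 18.0 kcal/mol less 0.8 kcal/mol equals 17.2 kcal/mol; the barrier computed in the SMD model of acetonitrile is 17.4 kcal/mol, a distance of 0.2 kcal/mol, inside the margin; with nothing taken off the gap would be 0.6 kcal/mol. On the same geometries the more reliable ωB97M-V/def2-TZVP puts this step's gas-phase barrier 9.9 kcal/mol higher than B3LYP-D3(BJ)/def2-SVP does.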